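The groups on and next to the reacting atoms can be read straight off the drawn reaction, `COC(=O)[C:2]([C:3](C(=O)C(F)(F)F)=[CH2:1])=[N+:9]=[N-:5]>>COC(=O)[C:2]1=[C:3](C(=O)C(F)(F)F)[CH2:1][N:5]=[N:9]1`. The diazo carbon C2 bears a methyl ester group and is joined to the vinyl carbon C3. C3 bears a ketone carbonyl group, which in turn carries a trifluoromethyl group, and it is doubly bonded to C1. That atom is a methylene end with two hydrogens and no other substituent. The diazo unit runs from C2 through the inner nitrogen N9 to the terminal nitrogen N5. As drawn, N9 carries a formal positive charge and N5 a formal negative charge, and N5 bears no substituent at all.

As drawn, from left to right, this step is a 1,5-electrocyclisation of a vinyldiazo compound to a 3H-pyrazole.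

The reactant is an open chain of five reacting atoms, in the sequence C1, C3, C2, N9, N5, and the two atoms at the ends of that chain are the ones that meet. C1-N5 forms, and it is the one new bond of the step. No bond is drawn as breaking. Within the carbon part of the chain, C1-C3 drops to a single bond and C3-C2 rises to a double bond. The link between the diazo carbon and the inner nitrogen is drawn double on the left and single on the right. N9-N5 is drawn double on both sides, and the two formal charges of the diazo unit are absent from the product as drawn.

The product is a five-membered ring made of exactly those five atoms. In it, C1 stands between C3 and N5, and N9 stands between N5 and C2. C1 is now a ring methylene group, still with its two hydrogens. The two groups stay where they were, outside the ring: the methyl ester group on C2 and the trifluoromethyl ketone group on C3, so the two carbons that bear them are neighbours joined by the ring's carbon-carbon double bond. The ring also holds a nitrogen-nitrogen double bond, with N9 bonded to C2 and N5 bonded to C1. The product has the same atoms as the reactant, both nitrogens included.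

How far a bond has come means the share that it has made of its change in Wiberg bond order between the path's two ends; energies are electronic, at B3LYP-D3(BJ)/def2-SVP, in the gas phase, counted from the minimum at the reactant end of the path. The step has a barrier of 28.5 kcal/mol and a reaction energy of +0.6 kcal/mol. The saddle point has C1-N5 at 2.15 Å (bond order 0.47). At the saddle point the forming bond has come 43% of its way; its class, 58 steps computed alike, has a median of 41%, with eight of ten from 38% to 43%: this step lies at the upper edge of that span. Up to a reaction energy of -2.4 kcal/mol, their median, these steps make up the half with the lower reaction energies, with saddle points at a median of 40%; the other half at 42%: in this class the bonds have come less far at the saddle points of the steps with the lower reaction energies; this step is of the half with the higher reaction energies. From class to class: of the 87 classes computed alike, the third whose median reaction energies are the most downhill (-107.9 kcal/mol to -31.5 kcal/mol) has its classes' saddle points at a median of 27%, the middle third 39%, the third at the uphill end (-9.5 kcal/mol to +39.7 kcal/mol) 51%; this step's class, at -2.4 kcal/mol, is of the last third; for related steps textbooks know this direction, the more downhill the earlier the saddle point, as the Hammond postulate. B3LYP-D3(BJ)/def2-SVP puts this step's reaction energy too high: on the same geometries ωB97M-V/def2-TZVP gives -5.9 kcal/mol. In electronic energy the step is therefore downhill, not uphill. At ωB97M-V/def2-TZVP the median reaction energy for this step's class would be about -9 kcal/mol in place of -2.4 kcal/mol.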